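`CC(C)O[C@@H:8]1[CH2:6][C:1](c2ccccc2)=[N:4]1`

Start with the bonds: C6-C8 is the one bond that has to break, and you can read that from the step as drawn, `CC(C)O[C@@H:8]1[CH2:6][C:1](c2ccccc2)=[N:4]1>>CC(C)O/[CH:8]=[N:4]\[C:1](c1ccccc1)=[CH2:6]`. What else changes? C6-C1 rises to a double bond, N4-C8 rises to a double bond, and C1-N4 drops to a single bond. The phenyl group stands on C1, and the isopropoxy group stands on C8. The step drawn here, read from left to right, is a four-electron ring opening of a 1-azetine.

How high is the barrier of this saddle point? And which number do you quote, once you can choose the kind of energy, the level and the medium? Let us settle the ground first. Barriers are counted from the reactant at its lowest located minimum; unless something else is named they are given in electronic energy, in the gas phase, at ωB97M-V/def2-TZVP//B3LYP-D3(BJ)/def2-SVP. For this ring opening, the calculation gives a 39.5 kcal/mol barrier in electronic energy above the reactant at its lowest located minimum at ωB97M-V/def2-TZVP//B3LYP-D3(BJ)/def2-SVP in the gas phase.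

Now walk through the kinds of energy. Zero-point energy is the vibrational energy that a molecule keeps even in its lowest vibrational state. With that term included, you have a 37.7 kcal/mol barrier in electronic energy with zero-point energy above the reactant at its lowest located minimum at ωB97M-V/def2-TZVP//B3LYP-D3(BJ)/def2-SVP in the gas phase. What about enthalpy? Here you find a 37.6 kcal/mol barrier in enthalpy above the reactant at its lowest located minimum at ωB97M-V/def2-TZVP//B3LYP-D3(BJ)/def2-SVP in the gas phase. And free energy? The harmonic treatment yields a 38.3 kcal/mol barrier in free energy (harmonic, 1 atm) above the reactant at its lowest located minimum at ωB97M-V/def2-TZVP//B3LYP-D3(BJ)/def2-SVP in the gas phase. Handle the low modes after Grimme and you get a 38.0 kcal/mol barrier in free energy (low modes after Grimme, 1 atm) above the reactant at its lowest located minimum at ωB97M-V/def2-TZVP//B3LYP-D3(BJ)/def2-SVP in the gas phase. Does the standard state move anything? Look at a 38.3 kcal/mol barrier in free energy (harmonic, 1 M) above the reactant at its lowest located minimum at ωB97M-V/def2-TZVP//B3LYP-D3(BJ)/def2-SVP in the gas phase, and then at a 38.0 kcal/mol barrier in free energy (low modes after Grimme, 1 M) above the reactant at its lowest located minimum at ωB97M-V/def2-TZVP//B3LYP-D3(BJ)/def2-SVP in the gas phase.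

Next, keep the structures and change the method. On the geometries optimised at B3LYP-D3(BJ)/def2-SVP, the saddle point's and those of the minima on both sides, the barrier in electronic energy above the reactant at its lowest located minimum in the gas phase comes to 35.5 kcal/mol at B3LYP-D3(BJ)/def2-SVP, 34.6 kcal/mol at B3LYP-D3(BJ)/def2-TZVP, 40.5 kcal/mol at M06-2X/6-31G(d), 39.3 kcal/mol at M06-2X/def2-TZVP and 39.5 kcal/mol at ωB97M-V/def2-TZVP. Take each one against the level of the geometry. For the first pair, in electronic energy in the gas phase, the change from B3LYP-D3(BJ)/def2-SVP to B3LYP-D3(BJ)/def2-TZVP//B3LYP-D3(BJ)/def2-SVP moves the barrier, counted from the reactant at its lowest located minimum, by 0.9 kcal/mol, which counts as about the same. Turn to the next pair: in electronic energy in the gas phase, the change from B3LYP-D3(BJ)/def2-SVP to M06-2X/6-31G(d)//B3LYP-D3(BJ)/def2-SVP raises the barrier, counted from the reactant at its lowest located minimum, by 5.0 kcal/mol. For the third pair, in electronic energy in the gas phase, the change from B3LYP-D3(BJ)/def2-SVP to M06-2X/def2-TZVP//B3LYP-D3(BJ)/def2-SVP raises the barrier, counted from the reactant at its lowest located minimum, by 3.8 kcal/mol.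

Finally, does a continuum around the molecule move the number? Here, going from the gas phase to a conductor-like polarizable continuum model of acetonitrile at B3LYP-D3(BJ)/def2-SVP, in electronic energy, moves the barrier, counted from the reactant at its lowest located minimum, by 0.4 kcal/mol, which counts as about the same. With the second model of that solvent, going from the gas phase to the SMD (solvation model based on density) continuum model of acetonitrile at B3LYP-D3(BJ)/def2-SVP, in electronic energy, raises the barrier, counted from the reactant at its lowest located minimum, by 1.4 kcal/mol. Now the other solvent: going from the gas phase to a conductor-like polarizable continuum model of toluene at B3LYP-D3(BJ)/def2-SVP, in electronic energy, moves the barrier, counted from the reactant at its lowest located minimum, by 0.2 kcal/mol, which counts as about the same. Its second model gives this: going from the gas phase to the SMD (solvation model based on density) continuum model of toluene at B3LYP-D3(BJ)/def2-SVP, in electronic energy, raises the barrier, counted from the reactant at its lowest located minimum, by 1.4 kcal/mol.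

Where does the step lead? The opening has a reaction energy of -9.2 kcal/mol in electronic energy between the minima at the two ends of the path at B3LYP-D3(BJ)/def2-SVP in the gas phase. It also has a reaction energy of -4.0 kcal/mol in electronic energy between the minima at the two ends of the path at ωB97M-V/def2-TZVP//B3LYP-D3(BJ)/def2-SVP in the gas phase.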